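Start with the drawing and see what sits on or beside the reacting atoms: `CC(=O)[N-:4][N+:1](C)=[CH2:2].c1coc([C:7]#[CH:9])n1>>CC(=O)[N:4]1[N:1](C)[CH2:2][CH:9]=[C:7]1c1ncco1`. What do you find on the left-hand molecule? N4 carries an acetyl group and a formal negative charge, N1 carries a methyl group and a formal positive charge, and C2 is a methylene end, doubly bonded to N1. And on the alkyne? C9 is the terminal carbon with its one hydrogen, while C7 carries a five-membered ring with one oxygen and one nitrogen, attached through the ring carbon that stands between those two atoms.

The step drawn here, read from left to right, is a 1,3-dipolar cycloaddition of an azomethine imine to an alkyne. Which bonds must appear? C2-C9 forms and N4-C7 forms, so a five-membered ring closes through N4, N1, C2, C9 and C7. In the product, C2-N1 has dropped to a single bond, and C9-C7, a triple bond on the left, is drawn as a double bond.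

The saddle point of this step and the minima on both sides were optimised at B3LYP-D3(BJ)/def2-SVP, and every other level in this case is a single point on those geometries. Here the level is B3LYP-D3(BJ)/def2-SVP in the gas phase, energies are told in electronic energy and a barrier is measured from the separated molecules, save where something else is named. Two questions are open. How high is the barrier to making these two bonds? And how far does that number differ from one level to another?

Begin with the shifts, and take the change of basis set to start with: in electronic energy in the gas phase, the change from B3LYP-D3(BJ)/def2-SVP to B3LYP-D3(BJ)/def2-TZVP//B3LYP-D3(BJ)/def2-SVP raises the barrier, counted from the separated molecules, by 3.5 kcal/mol. Now change functional and basis set in one move: in electronic energy in the gas phase, the change from B3LYP-D3(BJ)/def2-SVP to ωB97X-D/6-311+G(d,p)//B3LYP-D3(BJ)/def2-SVP raises the barrier, counted from the separated molecules, by 5.0 kcal/mol.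

What, then, are the barriers themselves? For this saddle point, the barrier in electronic energy above the separated molecules in the gas phase, always with the saddle point and the minima on both sides as optimised at B3LYP-D3(BJ)/def2-SVP, comes to 4.4 kcal/mol at B3LYP-D3(BJ)/def2-SVP, 7.9 kcal/mol at B3LYP-D3(BJ)/def2-TZVP and 9.4 kcal/mol at ωB97X-D/6-311+G(d,p).

And what about the two ends of the step? Between reactants and product, the calculation arrives at a -65.3 kcal/mol reaction energy at B3LYP-D3(BJ)/def2-SVP in the gas phase, in electronic energy, between the separate, relaxed molecules of the two sides. With the triple-zeta basis set you have a -56.6 kcal/mol reaction energy at B3LYP-D3(BJ)/def2-TZVP//B3LYP-D3(BJ)/def2-SVP in the gas phase, in electronic energy, between the separate, relaxed molecules of the two sides. The remaining level brings a -65.3 kcal/mol reaction energy at ωB97X-D/6-311+G(d,p)//B3LYP-D3(BJ)/def2-SVP in the gas phase, in electronic energy, between the separate, relaxed molecules of the two sides.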